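The bonds to make and break stand in `O=[C:7]([CH:4]=[N+:2]=[N-:6])[CH2:8]Cc1cc(F)cc(F)c1>>[N:6]#[N:2].O=[C:7]=[CH:4][CH2:8]Cc1cc(F)cc(F)c1`: C8-C4 forms, C8-C7 breaks and C4-N2 breaks. As drawn, from left to right, this step is a Wolff rearrangement. The starting material, `[N-:6]=[N+:2]=[CH:4][C:7](=O)[CH2:8]Cc1cc(F)cc(F)c1`, is a diazoketone with an open chain. Its carbonyl carbon C7 bears the oxygen and has two carbon neighbours, C4 and C8. C4 is the diazo carbon: it carries one hydrogen and is bonded to N2, and N2 is bonded to the terminal nitrogen N6. As drawn, N2 has the formal positive charge and N6 the formal negative charge. C8 is a methylene group. Its other neighbour is a second methylene group, and that one is attached to a benzene ring with two fluorine atoms, meta to the chain and meta to each other. Two molecules come out. `[N:6]#[N:2]` is dinitrogen, with N2 and N6 joined by a triple bond. `O=[C:7]=[CH:4][CH2:8]Cc1cc(F)cc(F)c1` is a ketene: C7-C4 rises to a double bond, C7 bears the oxygen and C4, and C4 bears its hydrogen and C8. Reading along the carbon chain, the sequence in the reactant is C4, C7, C8; in the ketene it is C7, C4, C8. The organic product has no nitrogen and no formal charge. Barriers from the reactant at its lowest located minimum, in electronic energy, in the gas phase, on geometries optimised at B3LYP-D3(BJ)/def2-SVP. At B3LYP/def2-SVP this step's barrier is 44.3 kcal/mol, at B3LYP-D3(BJ)/def2-SVP 43.6 kcal/mol: a move by -0.7 kcal/mol. For that change the class's median is 0.0 kcal/mol over 107 steps computed alike; eight of ten lie between -0.8 kcal/mol and +0.7 kcal/mol; this step lies inside that span. In the median the class hardly moves, by 0.0 kcal/mol: what matters is the allowance; for a next step computed alike expect the barrier at B3LYP-D3(BJ)/def2-SVP within 0.8 kcal/mol of its barrier at B3LYP/def2-SVP plus the class's median: in the class itself that held for eight of ten or more of the steps. For this step the sum of 44.3 kcal/mol and the median is 44.3 kcal/mol; the barrier at B3LYP-D3(BJ)/def2-SVP is 43.6 kcal/mol, 0.7 kcal/mol away, within the allowance; without the median the distance is 0.7 kcal/mol. This step is itself among the 107 steps counted. With the geometries unchanged, a better level, ωB97M-V/def2-TZVP, gives this step a barrier of 33.2 kcal/mol.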